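How close can somebody come to the barrier and the transition state of this step by looking at the structures alone?

Start with what the forecaster could see and what it could not. It had the structures in front of it, along with the bonds that change, the level, the medium and the question being asked. It had no number of the calculation: no energy, no length, nothing on the path. So let us look at what it looked at.

The reaction as drawn is `C[Si:5]Cl.C[Si](C)(C)C[SiH3:7]>>C[Si](C)(C)C[SiH2:7][Si@H:5](C)Cl`. As drawn, from left to right, this step is an insertion of a silylene into the Si-H bond of a hydrosilane. The silylene in this step bears a chlorine atom on its silicon. Partner A is `C[Si:5]Cl`, which bears Si5, and partner B is `C[Si](C)(C)C[SiH3:7]`, which bears Si7 and H7.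

Read the drawing atom by atom. Si5 is bonded to a methyl group and a chlorine atom and to nothing else, so it has two neighbours. Si7 carries three hydrogens, H7 among them, and a methylene group, which bears a trimethylsilyl group. Si5-Si7 and Si5-H7 are the bonds that form, and Si7-H7 is the bond that breaks.

The forecaster reasoned in three moves. It reasoned that the chlorine on Si5 would donate lone-pair density into the empty orbital of that silicon. It argued that this donation should stabilize the silylene and make it less electrophilic. The forecaster expected this to raise the barrier above that of a silylene without chlorine. Without the chlorine the step should be almost barrierless, so the forecaster expected a real barrier above the separated molecules.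

The second move concerned the energy of the whole step. The forecaster reasoned that the step should release a great deal of energy, with two strong bonds formed at the expense of one. It concluded that the transition state should lie early. The third move followed from that. The new Si5-H7 contact should then be long but still developing. The Si5-Si7 separation should still be far from a normal silicon-silicon bond.

Now to the calculation. What follows is electronic energy at ωB97M-V/def2-TZVP on geometries from B3LYP-D3(BJ)/def2-SVP in the gas phase wherever nothing else is named, with each barrier counted from the separated molecules. Between the two ends of the step the calculation finds a reaction energy of -43.7 kcal/mol in electronic energy between the separate, relaxed molecules of the two sides at ωB97M-V/def2-TZVP//B3LYP-D3(BJ)/def2-SVP in the gas phase.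

The next question is the height of the pass between those two ends. Keeping the structures of the saddle point and of the minima on both sides as B3LYP-D3(BJ)/def2-SVP gave them, the barrier in electronic energy above the separated molecules in the gas phase is 3.1 kcal/mol at B3LYP-D3(BJ)/def2-SVP, 2.9 kcal/mol at B3LYP-D3(BJ)/def2-TZVP, 4.4 kcal/mol at M06-2X/6-31G(d) and 3.6 kcal/mol at ωB97M-V/def2-TZVP. The blind forecast of 6.0 kcal/mol for the barrier in electronic energy above the separated molecules at ωB97M-V/def2-TZVP//B3LYP-D3(BJ)/def2-SVP in the gas phase lies 2.4 kcal/mol over the calculated value.

Does a surrounding medium change that height? Going from the gas phase to the SMD (solvation model based on density) continuum model of acetonitrile at B3LYP-D3(BJ)/def2-SVP, in electronic energy, moves the barrier, counted from the separated molecules, by 0.3 kcal/mol, which counts as about the same. Going from the gas phase to the SMD (solvation model based on density) continuum model of toluene at B3LYP-D3(BJ)/def2-SVP, in electronic energy, moves the barrier, counted from the separated molecules, by 0.7 kcal/mol, which counts as about the same.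

What does each partner pay to reach the geometry of the saddle point? The electronic distortion energy of partner A at B3LYP-D3(BJ)/def2-SVP in the gas phase, 1.6 kcal/mol, is smaller than that of partner B, 22.7 kcal/mol. And how is that cost paid for? The 1.6 kcal/mol of electronic energy to distort partner A, the 22.7 kcal/mol of electronic energy to distort partner B and the electronic interaction energy of -21.2 kcal/mol between them add up to the barrier of 3.1 kcal/mol in electronic energy above the separated molecules at B3LYP-D3(BJ)/def2-SVP in the gas phase.

Now the geometry, bond by bond. The path has a single stage. The old bond of the hydrogen shows Si7-H7 measuring 1.53 Å at the reactant end of the path and Si7-H7 measuring 1.74 Å at the transition state. The new bond to H7 shows Si5-H7 measuring 1.49 Å at the product end of the path and Si5-H7 measuring 1.69 Å at the transition state. The forecast of 1.75 Å for Si5-H7 is 0.06 Å longer than the calculated value and counts as a hit. The two silicon atoms come to Si5-Si7 measuring 2.35 Å at the product end of the path, with Si5-Si7 measuring 2.42 Å at the transition state on the way there. As to the silicon-silicon distance, the forecast of 2.95 Å for Si5-Si7 is 0.53 Å longer than the calculated value.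

Lengths are one measure, and there is one more to consult. By bond order is meant the Wiberg bond order in the IAO basis, by charge the IAO charge, at B3LYP-D3(BJ)/def2-SVP. The structure at the top of the pass has a bond order of 0.61 for Si5-Si7 at the transition state, a bond order of 0.58 for Si5-H7 and a bond order of 0.36 for Si7-H7.

How much charge has moved between the partners by then? Partner A has taken up 0.13 e of charge at the transition state, and partner B has given up 0.13 e of charge at the transition state.

How far has each bond travelled on its way from one end of the path to the other? Si5-Si7 stands at 58% of its change in bond order at the transition state, Si5-H7 stands at 52% of its change in bond order, and Si7-H7 stands at 50% of its change in bond order. On average the three forming and breaking bonds stand at 54% of their change in bond order. The blind forecast that the transition state would be early does not hold: the saddle point is central.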